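A: Start with what is drawn in `C[CH:6](/[N:4]=[N:9]/N)[CH:7]=O`. C6 carries a methyl group, a hydrogen, the formyl carbon C7 and the nitrogen N4. N4 is doubly bonded to N9, and N9 bears a terminal amino group.

B: And on the other side of the arrow?

A: `C[CH-:6]/[N+:4]([N:9]=[NH2+])=[CH:7]/[O-]`. The formyl carbon has left C6 and now sits on N4. So C7-N4 forms and C6-C7 breaks, all in the same step.

B: Then the formyl group shifts from carbon to the neighbouring nitrogen. Which atoms make up the reacting ring at the saddle point?

A: C6, C7 and N4, a ring of three atoms. C7 is the migrating atom, C6 and N4 are the two ends of the shift.

B: The product is drawn with formal charges: negative on C6 and on the oxygen, positive on N4 and on the terminal nitrogen. The reactant is drawn with none. How high is the saddle point, and how much does that number move when the functional and the basis set change?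

A: A convention before any energy: what follows is electronic energy at B3LYP-D3(BJ)/def2-SVP in the gas phase wherever nothing else is named, with each barrier counted from the minimum at the reactant end of the path. The saddle point and the minima on both sides were optimised at that level, and every other level is a single point on those geometries.

B: Begin with the geometry's own level, then.

A: For the formyl shift the calculation gives a barrier of 39.2 kcal/mol in electronic energy above the minimum at the reactant end of the path at B3LYP-D3(BJ)/def2-SVP in the gas phase.

B: Same functional, same basis set, dispersion term left out?

A: There the calculation gives a barrier of 39.3 kcal/mol in electronic energy above the minimum at the reactant end of the path at B3LYP/def2-SVP//B3LYP-D3(BJ)/def2-SVP in the gas phase.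

B: And the other functional with its own basis set?

A: That single point yields a barrier of 46.6 kcal/mol in electronic energy above the minimum at the reactant end of the path at ωB97M-V/def2-TZVP//B3LYP-D3(BJ)/def2-SVP in the gas phase.

B: Now the reaction energies, in the same order of levels.

A: The calculation gives a reaction energy of 32.0 kcal/mol in electronic energy between the minima at the two ends of the path at B3LYP-D3(BJ)/def2-SVP in the gas phase. Next comes a reaction energy of 32.1 kcal/mol in electronic energy between the minima at the two ends of the path at B3LYP/def2-SVP//B3LYP-D3(BJ)/def2-SVP in the gas phase. The third level returns a reaction energy of 38.5 kcal/mol in electronic energy between the minima at the two ends of the path at ωB97M-V/def2-TZVP//B3LYP-D3(BJ)/def2-SVP in the gas phase.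

B: Back to the barrier. What are the shifts against the level of the geometry?

A: According to the calculation, going from B3LYP-D3(BJ)/def2-SVP to B3LYP/def2-SVP//B3LYP-D3(BJ)/def2-SVP, in electronic energy in the gas phase, moves the barrier, counted from the minimum at the reactant end of the path, by 0.1 kcal/mol, which counts as about the same.

B: And the second one?

A: By the same reckoning, going from B3LYP-D3(BJ)/def2-SVP to ωB97M-V/def2-TZVP//B3LYP-D3(BJ)/def2-SVP, in electronic energy in the gas phase, raises the barrier, counted from the minimum at the reactant end of the path, by 7.3 kcal/mol.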